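`C[C@@:3]1(C(F)(F)F)[CH2:9][C:2](=O)[O:7]1>>C[C:3](C(F)(F)F)=[CH2:9].O=[C:2]=[O:7]`

`CCC[C@@:3]1(C)[CH2:9][C:2](=O)[O:7]1>>CCC[C:3](C)=[CH2:9].O=[C:2]=[O:7]`

As drawn, from left to right, either reaction is a loss of carbon dioxide from a beta-lactone ([2+2] cycloreversion to an alkene).

The trifluoromethyl member and the propyl member share one ring and one way of taking it apart. Each reactant is a cyclic ester with a four-membered ring of three carbons and one oxygen. Going round the ring, the carbonyl carbon C2 is bonded to the ring oxygen O7, O7 to C3, C3 to the methylene carbon C9, and C9 back to C2. C3 carries a methyl group in both reactants. Two bonds break as drawn, C9-C2 and C3-O7. C9-C3 rises to a double bond, and O7-C2 rises to a double bond. C2 departs with its two oxygens as carbon dioxide, the one product common to both reactions. The one group that is changed stands on C3: a trifluoromethyl group in the trifluoromethyl member, a propyl group in the propyl member. It is attached directly to an atom that loses a bond, and none of its own bonds is among those drawn as changing. The second product in each case is an alkene, with a terminal methylene at C9 and, at C3, the methyl group and the changed group.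

Gaps of 1.0 kcal/mol or less are left uncalled; for either member a barrier is the height above the reactant at its lowest located minimum; each structure is optimised at B3LYP-D3(BJ)/def2-SVP, and the harmonic frequencies are computed on it at the same level; the level B3LYP-D3(BJ)/def2-SVP and the gas phase hold for every barrier here; a zero-point-corrected energy holds the electronic energy and the zero-point energy of the harmonic vibrations. In electronic energy the calculation gives 40.0 kcal/mol for the trifluoromethyl member and 33.5 kcal/mol for the propyl member; between the two lies a gap of 6.5 kcal/mol, the propyl member being the lower. For the trifluoromethyl member the barrier in the zero-point-corrected energy is 37.4 kcal/mol, for the propyl member it is 31.0 kcal/mol; between the two lies a gap of 6.4 kcal/mol, the propyl member being the lower. Between electronic energy and the zero-point-corrected energy the two barriers move by -2.6 kcal/mol (the trifluoromethyl member) and -2.5 kcal/mol (the propyl member): the gap (the propyl member's barrier less the trifluoromethyl member's) goes from -6.5 kcal/mol to -6.4 kcal/mol and so moves by 0.1 kcal/mol. Across 196 counted pairs of 106 reactions in this class, barriers move by 2.5 kcal/mol in the median, gaps by 0.2 kcal/mol, each taken without its sign; in eight of ten pairs the gap moves by 0.3 kcal/mol at most; among the 151 pairs with a called gap in electronic energy the order is the same in the zero-point-corrected energy for 145, the other way round for none and too close to call for 6; this pair is one of those counted. As for a further pair of this class, the gap in the zero-point-corrected energy is estimated as the gap in electronic energy, plus or minus 0.3 kcal/mol in eight cases of ten; a single barrier is another matter: its median move, 2.5 kcal/mol, is at least twice the gap's, 0.2 kcal/mol; these numbers leave aside how near the harmonic treatment comes to the truth. This pair's gap moves by 0.1 kcal/mol, within the 0.3 kcal/mol that eight of ten keep; the order of the two holds, with the propyl member the lower in electronic energy as in the zero-point-corrected energy.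

How often such an estimate holds was counted on some computed cases of the class; for further cases it may hold less often.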